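`Br[C:3](=[CH2:7])[CH:6]=[O:9].CCO[CH:5]=[CH2:2]>>CCO[C@@H:5]1[O:9][CH:6]=[C:3](Br)[CH2:7][CH2:2]1`

`Cl[C:3](=[CH2:7])[CH:6]=[O:9].CCO[CH:5]=[CH2:2]>>CCO[C@@H:5]1[O:9][CH:6]=[C:3](Cl)[CH2:7][CH2:2]1`

One class holds both reactions shown: taken from left to right as drawn, either one is a hetero-Diels-Alder reaction of a heterodiene with an alkene.

A single atom changes between the two structures: C3 carries bromine in the bromo member and chlorine in the chloro member. On the left-hand side of each reaction stand two open-chain molecules. One is an aldehyde of three carbons: the carbonyl carbon C6 is double-bonded to O9 and joined to C3, and C3 is double-bonded to the terminal methylene carbon C7. The other is ethyl vinyl ether, whose C5 bears the ethoxy group and is double-bonded to the terminal methylene carbon C2. On the right-hand side stands one molecule, a six-membered ring of C5, O9, C6, C3, C7 and C2. Two bonds form, C7-C2 and O9-C5. Three double bonds are gone: C7-C3, C6-O9 and C2-C5 each drops to a single bond. C3-C6 rises to a double bond. The halogen sits on C3 on both sides, and C3 is itself an atom whose bonds change, at one end of C7-C3 and of C3-C6. The new bond C7-C2 ends on C7, a neighbour of C3; the new bond O9-C5 ends on O9, two bonds from C3.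

The same structures, those optimised at B3LYP-D3(BJ)/def2-SVP, are used at both levels; gas phase and electronic energy are common to the four reaction energies; reaction energies are ranked with their signs, the more negative being the lower, and not ranked at 1.0 kcal/mol or less apart; either member's reaction energy is a difference between the separate, relaxed molecules of the two sides: right-hand side less left-hand side.

For the reaction energy at M06-2X/def2-TZVP the calculation returns -35.8 kcal/mol for the bromo member and -37.1 kcal/mol for the chloro member: the chloro member is lower in reaction energy by 1.3 kcal/mol.

At ωB97M-V/def2-TZVP the reaction energy of the bromo member is -35.4 kcal/mol and that of the chloro member -36.5 kcal/mol; the difference comes to 1.1 kcal/mol, and the lower value belongs to the chloro member.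

On paper, the chloro member's reaction forwards and the bromo member's backwards add up to an exchange, whose energy is the chloro member's reaction energy less the bromo member's.

The bromo member's reaction energy shifts by +0.4 kcal/mol between M06-2X/def2-TZVP and ωB97M-V/def2-TZVP; the chloro member's shifts by +0.6 kcal/mol; that takes the difference from -1.3 kcal/mol to -1.1 kcal/mol: a change of 0.2 kcal/mol.

For this class the count runs over 112 pairs, which draw on 141 reactions: this change of level shifts a reaction energy by 0.5 kcal/mol and the difference within a pair by 0.3 kcal/mol, median sizes; in eight pairs out of ten the difference changes by at most 0.5 kcal/mol; of 85 pairs with a lower member at M06-2X/def2-TZVP, that member is still the lower at ωB97M-V/def2-TZVP in 80, the other one in none, and the call is too close in 5; this pair is part of that count.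

On a further pair from this class, take the difference at ωB97M-V/def2-TZVP to be its value at M06-2X/def2-TZVP: within 0.5 kcal/mol of that value eight times out of ten; of the 85 ranked pairs the ranking survives in 80; one reaction energy alone shifts by 0.5 kcal/mol in the median, more than the 0.3 kcal/mol of a difference but short of double; agreement between the two settings is counted; the accuracy of either level is a separate matter.

Carried over unchanged, this pair's difference would be off by 0.2 kcal/mol, within the 0.5 kcal/mol allowed; the ranking is the same both times: the chloro member lies lower at M06-2X/def2-TZVP and at ωB97M-V/def2-TZVP.

How often such an estimate holds was counted on some computed cases of the class; for further cases it may hold less often.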